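What does this imine do with this tert-butyl ether of hydroxylamine, and how far apart do two kinds of calculation put the barrier of that step?

Begin with the groups at the reacting atoms, as drawn: `[H]/[N:6]=[CH:9]\C.C[C:5](C)(C)[O:2]N>>C[CH:9]([NH:6][C:5](C)(C)C)[O:2]N`.

In this step a carbon-nitrogen bond forms, a carbon-oxygen bond forms, a carbon-oxygen bond breaks and a carbon-nitrogen double bond becomes a single bond; the steps of its class, steps that start from two molecules, taken from a public data set and computed anew, all share this pattern of bonds between the same elements. For the class it counts which bonds change and which of them share an atom, nothing else in the molecules; no member has more than 10 non-hydrogen atoms.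

In the first molecule, `[H]/[N:6]=[CH:9]\C`, the imine of acetaldehyde, N6 carries one hydrogen and is doubly bonded to C9, and C9 carries one hydrogen and a methyl group. In the second molecule, `C[C:5](C)(C)[O:2]N`, O2 stands between C5 and an amino group, and C5 is the central carbon of a tert-butyl group, with three methyl groups on it. Four atoms react: C5, O2, C9 and N6. The C5-O2 bond breaks, which takes the tert-butyl group off the oxygen. A new C5-N6 bond forms, which places that group on the imine nitrogen. A new O2-C9 bond forms, which joins the oxygen to the imine carbon, and C9-N6 drops to a single bond. At the saddle point these reacting atoms form a ring of four atoms. In the product, `C[CH:9]([NH:6][C:5](C)(C)C)[O:2]N`, C9 now bears O2 beside its hydrogen and methyl group, and N6 bears the tert-butyl group beside its hydrogen.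

The geometries come from B3LYP-D3(BJ)/def2-SVP; the barriers, electronic energies in the gas phase, count from the separated molecules. The barrier of this step: 70.6 kcal/mol at B3LYP/def2-SVP; 64.1 kcal/mol at B3LYP-D3(BJ)/def2-SVP; the move, -6.5 kcal/mol. The 70 steps of its class computed alike show -5.7 kcal/mol in the median for that change, eight of ten between -7.2 kcal/mol and -4.4 kcal/mol: this step lies inside that span. For a next step computed alike expect the barrier at B3LYP-D3(BJ)/def2-SVP within 1.5 kcal/mol of its barrier at B3LYP/def2-SVP plus the class's median: of the steps counted, eight of ten or more bear that out. With nothing added this step's barriers at B3LYP/def2-SVP and at B3LYP-D3(BJ)/def2-SVP lie 6.5 kcal/mol apart; the sum with the median, 64.9 kcal/mol, is 0.8 kcal/mol off, within the allowance. This step is itself among the 70 steps counted.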